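The bonds to be made and broken are named by the atom labels of the reaction `CC(=O)[C:3]#[N+:4][O-:2].C[C:1]#[C:7]CO>>CC(=O)[c:3]1[n:4][o:2][c:1](C)[c:7]1CO`. As drawn, from left to right, this step is a 1,3-dipolar cycloaddition of a nitrile oxide to an alkyne.

The nitrile oxide `CC(=O)[C:3]#[N+:4][O-:2]` offers three reacting atoms in a chain, C3, N4 and O2. C3 is triply bonded to N4, N4 carries the formal positive charge, and O2, singly bonded to N4, carries the formal negative charge. C3 also bears an acetyl group, attached through its carbonyl carbon; the carbonyl oxygen and the methyl group of the acetyl group are untouched in the drawn change. The alkyne `C[C:1]#[C:7]CO` offers the other two reacting atoms, C1 and C7, joined by a triple bond. It is an internal alkyne: C1 bears a methyl group, C7 bears a hydroxymethyl group, and neither alkyne carbon carries a hydrogen. The hydroxyl group stands on the methylene carbon attached to C7 and is untouched as drawn.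

Two bonds form. The new bond C3-C7 joins the carbon end of the nitrile oxide to the alkyne carbon that bears the hydroxymethyl group, and the new bond O2-C1 joins the oxygen end to the alkyne carbon that bears the methyl group. No bond breaks outright. C3-N4 drops from a triple bond to a ring bond, C7-C1 does the same, and N4 and O2 remain bonded to each other. At the saddle point, the reacting atoms C3, N4, O2, C1 and C7 form a ring of five atoms. The product `CC(=O)[c:3]1[n:4][o:2][c:1](C)[c:7]1CO` holds a new isoxazole ring, with the acetyl group on C3, the hydroxymethyl group on C7 and the methyl group on C1, while N4 and O2 bear no substituent and no formal charge.

Both barriers count from the separated molecules, at B3LYP-D3(BJ)/def2-SVP, with geometries and harmonic frequencies of that level, as ideal gases at 298.15 K and 1 atm each; in this class two molecules meet at the saddle point. A Gibbs free energy of activation adds to the electronic barrier the changes in zero-point energy, thermal enthalpy and, times minus the temperature, entropy. In electronic energy 3.7 kcal/mol, in free energy 19.2 kcal/mol: this reaction's correction comes to +15.5 kcal/mol. The entropy term alone comes to +15.0 kcal/mol: at the saddle point two molecules move as one unit, and free motion has turned into vibration. Four in five of 118 counted reactions of the class show a correction from +11.8 kcal/mol to +15.2 kcal/mol, median +13.4 kcal/mol; here it lies over that range. What to try on a further reaction of the class: add 13.4 kcal/mol, allow a margin of 1.8 kcal/mol; at least four cases in five stayed inside that. This reaction's own sum, 17.1 kcal/mol, misses the computed 19.2 kcal/mol by 2.1 kcal/mol: outside the margin.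

How often such an estimate holds was counted on some computed cases of the class; for further cases it may hold less often.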